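Two bonds have to be made in `CC(=O)[CH:7]=[N+:3]=[N-:9].COC(OC)/[CH:8]=[CH:4]/C>>COC(OC)[C@H:8]1[C@@H:7](C(C)=O)[N:3]=[N:9][C@@H:4]1C`: C7-C8 forms and N9-C4 forms. As drawn, from left to right, this step is a 1,3-dipolar cycloaddition of a diazo compound to an alkene. C7-N3 drops to a single bond. C8-C4 drops to a single bond. No atom leaves. I take the left side now. C7 carries one hydrogen and a carbonyl group with a methyl group on it. C7 is bonded to N3, and N3 to the terminal N9. N3 bears the positive formal charge and N9 the negative one. In the alkene, C8 carries one hydrogen and the carbon with two methoxy groups, and C4 carries one hydrogen and a methyl group. On the right, C7 is joined to C8 and N9 to C4, so a ring closes. I count it: C8, C7, N3, N9, C4, a ring of five atoms. N3 and N9 are drawn with a double bond on both sides of the arrow, and the formal charges are gone on the right. So every atom of both molecules stays in the product.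

What I want now is the path, from the reactant end onward. Energies are given in electronic energy at B3LYP-D3(BJ)/def2-SVP in the gas phase and a barrier is counted from the complex of the two partners, unless something else is named. Also, the charges are IAO charges and the bond orders are of Wiberg's kind, in the IAO basis. I look at the distances C7-C8 and N9-C4. 3% of the way along the stretch of the path in which the bonds change, the electronic energy at B3LYP-D3(BJ)/def2-SVP in the gas phase lies 11.8 kcal/mol above the complex of the two partners; C7-C8 measures 2.66 Å (bond order 0.06), N9-C4 measures 2.55 Å (0.06).

Do C7-C8 and N9-C4 change together or one after the other? Along the path C7-C8 and N9-C4 change together. The path runs in one stage.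

How high does the path go above the complex of the two partners? The path carries a barrier that comes to 21.7 kcal/mol in electronic energy above the complex of the two partners at B3LYP-D3(BJ)/def2-SVP in the gas phase. Beside it stands a barrier that comes to 23.8 kcal/mol in electronic energy above the complex of the two partners at ωB97M-V/def2-TZVP//B3LYP-D3(BJ)/def2-SVP in the gas phase.

Where does the transition state lie? 42% of the stretch of the path in which the bonds change lies before the transition state. Which of the two new bonds has come further at the transition state? At the transition state, C7-C8 and N9-C4 are about equally far along. How far have the forming bonds come there? Early or late is judged here by the bond orders: on average the two forming bonds have come 36% of their way at the transition state (early under 40%, late over 60%), which makes it early; the place on the way, in per cent of the stretch, is a second measure. At the transition state the reacting atoms form a ring of five atoms. The shape is s-trans: the non-reacting carbonyl group on C7 has its oxygen on the side of its bond to C7 away from the double bond C7-N3.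

Now I look at C7-C8 and N9-C4 once more. 42% of the way along the stretch of the path in which the bonds change, the electronic energy at B3LYP-D3(BJ)/def2-SVP in the gas phase lies 21.7 kcal/mol above the complex of the two partners; C7-C8 measures 2.27 Å (bond order 0.34), N9-C4 measures 2.16 Å (0.35). From the point at 42% of that stretch the energy has 39.7 kcal/mol yet to fall to the minimum at the product end of the path. The step has a -18.0 kcal/mol reaction energy in electronic energy between the minima at the two ends of the path at B3LYP-D3(BJ)/def2-SVP in the gas phase. On the same geometries the more reliable ωB97M-V/def2-TZVP gives this step a reaction energy of -26.2 kcal/mol.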